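Which bonds change, and between which labelled atoms, in the step `C[C:9]#[N+:8][N-:5]c1ccccc1.C[CH:6]=[CH2:2]>>C[C:9]1=[N:8][N:5](c2ccccc2)[CH2:2][C@H:6]1C`? In `C[C:9]#[N+:8][N-:5]c1ccccc1` a methyl group sits on C9 and a phenyl group on N5, and in `[CH2:2]=[CH:6]C` a methyl group sits on C6. The step drawn here, read from left to right, is a 1,3-dipolar cycloaddition of a nitrile imine to an alkene. The nitrile imine is the chain of C9, N8 and N5: C9 is triply bonded to N8, which bears the formal positive charge, and N8 is singly bonded to N5, which bears the formal negative charge. The double bond of the alkene lies between C6, which carries one hydrogen, and C2, a methylene end. The new bond C9-C6 joins the two carbons that bear methyl groups, and the new bond N5-C2 joins the nitrogen that bears the phenyl group to the methylene end. C6-C2 drops to a single bond. C9-N8 is drawn double in the product, and N8 and N5 are drawn there with no formal charge. The product has a five-membered ring of C9, N8, N5, C2 and C6, with C6 drawn as a stereocentre of one configuration.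

A solvent model enters by single points alone, on the geometries optimised in the gas phase; the zero of every barrier is the separated molecules; every barrier here is an electronic energy at B3LYP-D3(BJ)/def2-SVP. This step has a barrier of 3.4 kcal/mol in the gas phase and one of 5.0 kcal/mol in a conductor-like polarizable continuum model of acetonitrile, a shift of +1.6 kcal/mol with the change of medium. Looking at all 217 counted steps of this class, the barrier shifts by a median of +2.2 kcal/mol, in eight of ten steps by +1.4 kcal/mol to +3.0 kcal/mol; this step belongs to those counted and lies within that span. As for a further step of this class, the barrier in the gas phase plus 2.2 kcal/mol serves as the estimate of the one in the conductor-like model of acetonitrile; the margin on that is 0.8 kcal/mol (so far does the span reach from its median); the margin is on the shift alone, not on how true the continuum model is. With this step's own numbers the rule reads 3.4 kcal/mol plus 2.2 kcal/mol, or 5.6 kcal/mol, beside 5.0 kcal/mol computed in the conductor-like model of acetonitrile; the gap, 0.6 kcal/mol, lies inside the margin; the barrier in the gas phase, left as it is, lies 1.6 kcal/mol from the value computed in the conductor-like model of acetonitrile.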